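`CCC(=O)C[N+:9]([B-:3](F)(F)[CH2:4][CH:1]=[CH2:8])=[CH2:5]`

B3 carries two fluorines and an allyl group through C4, and N9 next to it carries the methylene end C5 and a chain with a ketone group: `CCC(=O)C[N+:9]([B-:3](F)(F)[CH2:4][CH:1]=[CH2:8])=[CH2:5]>>CCC(=O)C[N:9]([B:3](F)F)[CH2:5][CH2:8][CH:1]=[CH2:4]`. As drawn, from left to right, this step is a transfer of the allyl group from boron to the imine carbon within the adduct of an allylborane with an imine, over a ring of six, giving an aminoborane. C8 is the other end of that allyl group, and C5 is the carbon it meets. I read off what has to change. C8-C5 forms. C4-B3 breaks. C1-C4 rises to a double bond. C8-C1 drops to a single bond. N9-C5 drops to a single bond.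

Now I fix where the structures come from. The saddle point and the minima on both sides were optimised at B3LYP-D3(BJ)/def2-SVP in the gas phase. At the saddle point the reacting atoms form a ring of six, a boat. How high is the barrier over these structures? How far does the number differ from one level to another? And what reaction energy does each level give?

Energies are given in electronic energy at B3LYP-D3(BJ)/def2-SVP in the gas phase and a barrier is counted from the reactant at its lowest located minimum, unless something else is named. The calculation gives an 11.6 kcal/mol barrier at B3LYP-D3(BJ)/def2-SVP in the gas phase, in electronic energy, above the reactant at its lowest located minimum. The step ends with a -25.5 kcal/mol reaction energy at B3LYP-D3(BJ)/def2-SVP in the gas phase, in electronic energy, between the reactant and the product, each at its lowest located minimum.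

I keep those structures and take single points, one basis set after another. The first of these brings an 11.3 kcal/mol barrier at B3LYP-D3(BJ)/6-31G(d)//B3LYP-D3(BJ)/def2-SVP in the gas phase, in electronic energy, above the reactant at its lowest located minimum. Its step ends with a -25.8 kcal/mol reaction energy at B3LYP-D3(BJ)/6-31G(d)//B3LYP-D3(BJ)/def2-SVP in the gas phase, in electronic energy, between the reactant and the product, each at its lowest located minimum. How far is that barrier from my reference? With B3LYP-D3(BJ)/def2-SVP as the reference, B3LYP-D3(BJ)/6-31G(d)//B3LYP-D3(BJ)/def2-SVP moves the barrier, counted from the reactant at its lowest located minimum, by no more than 0.3 kcal/mol, in electronic energy in the gas phase: the two values count as about the same. The next basis set brings a 12.6 kcal/mol barrier at B3LYP-D3(BJ)/def2-TZVP//B3LYP-D3(BJ)/def2-SVP in the gas phase, in electronic energy, above the reactant at its lowest located minimum. Its step ends with a -25.3 kcal/mol reaction energy at B3LYP-D3(BJ)/def2-TZVP//B3LYP-D3(BJ)/def2-SVP in the gas phase, in electronic energy, between the reactant and the product, each at its lowest located minimum.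

Three levels remain, and I take them one name after another. The first of the three brings a 13.3 kcal/mol barrier at M06-2X/6-31G(d)//B3LYP-D3(BJ)/def2-SVP in the gas phase, in electronic energy, above the reactant at its lowest located minimum. Its step closes with a -27.2 kcal/mol reaction energy at M06-2X/6-31G(d)//B3LYP-D3(BJ)/def2-SVP in the gas phase, in electronic energy, between the reactant and the product, each at its lowest located minimum. I note the shift straight away. With B3LYP-D3(BJ)/def2-SVP as the reference, M06-2X/6-31G(d)//B3LYP-D3(BJ)/def2-SVP gives a barrier, counted from the reactant at its lowest located minimum, that is 1.7 kcal/mol higher, in electronic energy in the gas phase.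

On to the second of the three, which brings a 10.0 kcal/mol barrier at PBE0-D3(BJ)/def2-SVP//B3LYP-D3(BJ)/def2-SVP in the gas phase, in electronic energy, above the reactant at its lowest located minimum. Its step closes with a -27.2 kcal/mol reaction energy at PBE0-D3(BJ)/def2-SVP//B3LYP-D3(BJ)/def2-SVP in the gas phase, in electronic energy, between the reactant and the product, each at its lowest located minimum. Again I write down the shift. With B3LYP-D3(BJ)/def2-SVP as the reference, PBE0-D3(BJ)/def2-SVP//B3LYP-D3(BJ)/def2-SVP gives a barrier, counted from the reactant at its lowest located minimum, that is 1.6 kcal/mol lower, in electronic energy in the gas phase.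

The third of the three brings a 14.0 kcal/mol barrier at ωB97X-D/def2-SVP//B3LYP-D3(BJ)/def2-SVP in the gas phase, in electronic energy, above the reactant at its lowest located minimum. Its step closes with a -28.3 kcal/mol reaction energy at ωB97X-D/def2-SVP//B3LYP-D3(BJ)/def2-SVP in the gas phase, in electronic energy, between the reactant and the product, each at its lowest located minimum. One shift is left. With B3LYP-D3(BJ)/def2-SVP as the reference, ωB97X-D/def2-SVP//B3LYP-D3(BJ)/def2-SVP gives a barrier, counted from the reactant at its lowest located minimum, that is 2.4 kcal/mol higher, in electronic energy in the gas phase.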